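`[H][H].[H]/[N:4]=[C:1](N)/[C:2](O)=[N:9]\N`

Six atoms make up the ring in which the bonds change at the saddle point: Ha, Hb, N4, C1, C2 and N9. The hydrogen molecule `[H][H]` and `[H]/[N:4]=[C:1](N)/[C:2](O)=[N:9]\N` are the reactants, and the product is `N[NH:9][C:2](O)=[C:1](N)[NH2:4]`.

What must happen inside that ring? Ha-Hb breaks. N9-Ha forms and N4-Hb forms, one hydrogen atom going to each nitrogen. In the drawn structures C1-N4 drops to a single bond, N9-C2 drops to a single bond, and C2-C1 rises to a double bond. The amino group on C1, the hydroxyl group on C2 and the amino group on N9 keep their places throughout.

How high is the barrier for splitting the hydrogen molecule in this way? An energy needs its convention: what follows is electronic energy at B3LYP-D3(BJ)/def2-SVP in the gas phase wherever nothing else is named, with each barrier counted from the separated molecules. At the geometry's own level the calculation gives a 52.4 kcal/mol barrier in electronic energy above the separated molecules at B3LYP-D3(BJ)/def2-SVP in the gas phase.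

What does the dispersion term contribute to that number? On the same geometries, with the term left out, the result is a 55.2 kcal/mol barrier in electronic energy above the separated molecules at B3LYP/def2-SVP//B3LYP-D3(BJ)/def2-SVP in the gas phase. Put as a shift, at B3LYP-D3(BJ)/def2-SVP, in electronic energy, the D3(BJ) dispersion term lowers the barrier, counted from the separated molecules, by 2.8 kcal/mol.

What remains is the third level, with a different name for both its parts. Single points on those geometries yield a 57.6 kcal/mol barrier in electronic energy above the separated molecules at M06-2X/def2-TZVP//B3LYP-D3(BJ)/def2-SVP in the gas phase. Against the level of the geometry, going from B3LYP-D3(BJ)/def2-SVP to M06-2X/def2-TZVP//B3LYP-D3(BJ)/def2-SVP, in electronic energy in the gas phase, raises the barrier, counted from the separated molecules, by 5.2 kcal/mol.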